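What happens to the atoms in this step, how far is its barrier corrected, and what margin do I keep on a further step of its kind?

Let us begin with the groups that sit on the reacting atoms, and the drawing gives them: `C=C(O)[C:9](N)([O:4]C)[NH:1][CH3:3]>>[H]/[N:1]=[C:9](\N)C(=C)O.C[O:4][CH3:3]`. In this step a carbon-oxygen bond forms, a carbon-nitrogen bond breaks, a carbon-oxygen bond breaks and a carbon-nitrogen single bond becomes a double bond; the steps of its class, steps that start from one molecule, taken from two public data sets and computed anew, all share this pattern of bonds between the same elements. Membership goes by the changing bonds and by which of them share an atom, not by what else the molecule bears; the largest member has 10 non-hydrogen atoms.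

The reactant, `C=C(O)[C:9](N)([NH:1][CH3:3])[O:4]C`, is one molecule built round C9, a saturated carbon with four groups on it and no hydrogen. Those four groups are an amino group, a methoxy group attached through O4, a methylamino group attached through N1, and a vinyl group whose carbon on C9 carries a hydroxyl group and whose far end is a methylene. N1 bears one hydrogen, C9 and the methyl carbon C3. O4 bears C9 and a methyl group of its own. C3 has three hydrogens and N1 as its neighbours.

In this step C3-N1 breaks, O4-C9 breaks and C3-O4 forms. C9-N1 rises to a double bond. At the saddle point, C3, O4, C9 and N1 form a ring of four atoms.

What is new in `[H]/[N:1]=[C:9](\N)C(=C)O` is the double bond between C9 and N1: C9 now bears N1, the amino group and the vinyl group, and N1 bears C9 and one hydrogen. What is new in `C[O:4][CH3:3]` is the bond to C3: O4 now bears two methyl groups.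

Measured from the minimum at the reactant end of the path, the two barriers share one level, B3LYP-D3(BJ)/def2-SVP, which also gave geometries and harmonic frequencies; the gas counts as ideal, 1 atm, 298.15 K; in this class one molecule passes through the saddle point. A free energy of activation holds more than the electronic barrier: the changes in zero-point energy and thermal enthalpy, and the entropy change times minus the temperature. This step's barrier goes from 79.5 kcal/mol in electronic energy to 75.2 kcal/mol in free energy: by -4.3 kcal/mol. By itself the entropy term is -0.9 kcal/mol: on one molecule's way to the saddle point, translation and nearly all rotation stay as they were. 134 steps of the class are counted: their median correction is -2.9 kcal/mol, and four of five run from -4.4 kcal/mol to -1.5 kcal/mol; this step's correction lies inside that range. With only the electronic barrier of a further step in hand: take off 2.9 kcal/mol, keep 1.5 kcal/mol as margin; at least four of five counted steps lay inside. What the median correction gives here, 76.6 kcal/mol, misses the computed 75.2 kcal/mol by 1.4 kcal/mol: inside the margin.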